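Let us look at what sits on the reacting atoms in `C1CC1[N+:9](=[CH2:1])[O-:4].COC(=O)CC[C:7]#[CH:2]>>COC(=O)CC[C:7]1=[CH:2][CH2:1][N:9](C2CC2)[O:4]1`. The nitrone `[CH2:1]=[N+:9]([O-:4])C1CC1` has a bare methylene end at C1, the oxygen O4 and a cyclopropyl ring on N9. The alkyne `[CH:2]#[C:7]CCC(=O)OC` has a hydrogen on C2 and a methylene on C7. In the second alkyne, `[CH:2]#[C:7]Cc1ccoc1`, C7 again carries a methylene. We change only what stands on that methylene: the (methoxycarbonyl)methyl group in one member, the 3-furyl group in the other. The changed group stands on no reacting atom but on a neighbour of one; it is one carbon off from C7. In both members we draw C1-C2 and O4-C7 as the new bonds, and a ring of five atoms closes through C1, C2, C7, O4 and N9.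

We bring in a forecast made from these structures alone. The forecaster reasoned that saturated carbon would insulate both groups from the triple bond. It reasoned that the ester would pull faintly on the orbitals of the alkyne. The forecaster thought that this small withdrawal should help the nitrone's donation into the alkyne a little. The forecaster expected the mildly electron-rich furan ring to work very slightly against that interaction. It thought that the flexible ester chain could fold back in the transition state, and it thought that the furyl arm could stack loosely against the nitrone. The forecaster concluded that these secondary effects would roughly cancel. It expected the two barriers to lie very close, with the ester member marginally lower through its weak withdrawal and its folding.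

The level is ωB97M-V/def2-TZVP//B3LYP-D3(BJ)/def2-SVP in the gas phase, the energies are given in electronic energy and a barrier is counted from the separated molecules, unless something else is named. The blind forecast that the two barriers would come out about the same does not hold: the barrier in electronic energy above the separated molecules at ωB97M-V/def2-TZVP//B3LYP-D3(BJ)/def2-SVP in the gas phase for the 3-furyl member, 11.2 kcal/mol, is lower than that for the (methoxycarbonyl)methyl member, 12.6 kcal/mol. As to the spacing of the two barriers, the blind forecast of 0.4 kcal/mol for the gap between the two barriers in electronic energy above the separated molecules at ωB97M-V/def2-TZVP//B3LYP-D3(BJ)/def2-SVP in the gas phase came out 1.0 kcal/mol too small. Going from one member to the other, the barrier in electronic energy above the separated molecules at ωB97M-V/def2-TZVP//B3LYP-D3(BJ)/def2-SVP in the gas phase of the 3-furyl member lies 1.4 kcal/mol below that of the (methoxycarbonyl)methyl member.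

Now we turn to the saddle point of each member, where the reacting atoms form a ring of five atoms. How far have C1-C2 and O4-C7 come, what charges sit on C1, O4, C2 and C7, and how evenly do the two bonds form? Charges are IAO charges and bond orders are Wiberg bond orders in the IAO basis, at B3LYP-D3(BJ)/def2-SVP. The two members are about the same in the mean share of their change in bond order that the two forming bonds have made, the charge on C1, the charge on O4, the charge on C2, the charge on C7 and the synchronicity, all at the transition state. Along the path, the transition state is early in both members.

Where does the step end? The drawn products are `COC(=O)CC[C:7]1=[CH:2][CH2:1][N:9](C2CC2)[O:4]1` and `[CH:2]1=[C:7](Cc2ccoc2)[O:4][N:9](C2CC2)[CH2:1]1`, each with C2-C7 as a double bond in the ring and C1-N9 as a single bond. For these two products, the reaction energy in electronic energy between the separate, relaxed molecules of the two sides at ωB97M-V/def2-TZVP//B3LYP-D3(BJ)/def2-SVP in the gas phase for the (methoxycarbonyl)methyl member, -52.7 kcal/mol, is higher than that for the 3-furyl member, -54.2 kcal/mol.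

Last on the board, the barrier in electronic energy above the separated molecules at B3LYP-D3(BJ)/def2-SVP in the gas phase for the (methoxycarbonyl)methyl member, 6.3 kcal/mol, and that for the 3-furyl member, 6.2 kcal/mol, are about the same.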